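In `Clc1ccc(/[CH:6]=[S+:1]/[O-:8])cc1` the carbon C6 carries a para-chlorophenyl ring and one hydrogen, and it is double-bonded to S1. S1 stands between C6 and O8, with a formal positive charge on S1 and a formal negative charge on O8. The partner `C1CC1[C:7]#[CH:2]` is a terminal alkyne: C2 carries one hydrogen and C7 carries the cyclopropyl group.

Which atoms can join? C6 and O8 are the two ends that reach the alkyne, and two bonds form on either path. One path is drawn as `Clc1ccc(/[CH:6]=[S+:1]/[O-:8])cc1.C1CC1[C:7]#[CH:2]>>Clc1ccc([C@@H:6]2[S:1][O:8][CH:2]=[C:7]2C2CC2)cc1`. There C6-C7 forms and O8-C2 forms, and the cyclopropyl group ends up on C7 beside C6: this is the substituted carbon at carbon path. The rival is drawn as `Clc1ccc(/[CH:6]=[S+:1]/[O-:8])cc1.C1CC1[C:7]#[CH:2]>>Clc1ccc([C@H:6]2[S:1][O:8][C:7](C3CC3)=[CH:2]2)cc1`. There C6-C2 forms and O8-C7 forms, and the cyclopropyl group ends up on C7 beside O8: this is the substituted carbon at oxygen path. On both, the alkyne's triple bond drops to a double bond and C6-S1 drops to a single bond.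

What would one expect from the structures alone? The forecaster reasoned that the new carbon-carbon bond would run ahead of the new oxygen bond. The forecaster reasoned that the alkyne carbon left behind would take on vinyl-like anionic or radical character. A bond from C6 to C2 would leave that character on C7, and the cyclopropyl group should stabilise it there. A bond from C6 to C7 would leave it on the bare C2 with nothing to stabilise it. The forecaster argued that the cyclopropyl group would also sit more comfortably beside the small oxygen end than beside the aryl-bearing C6. The forecaster expected that the path with the substituted carbon at oxygen would have the lower barrier. It judged that the electronic bias of a cyclopropyl group would be mild.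

Now the barriers. The level is ωB97M-V/def2-TZVP//B3LYP-D3(BJ)/def2-SVP in the gas phase and the energies are given in electronic energy, unless something else is named; a barrier is counted from the separated molecules. The blind forecast that the substituted carbon at oxygen path would have the lower barrier holds: the barrier in electronic energy above the separated molecules at ωB97M-V/def2-TZVP//B3LYP-D3(BJ)/def2-SVP in the gas phase on the substituted carbon at carbon path, 20.0 kcal/mol, is higher than that on the substituted carbon at oxygen path, 18.4 kcal/mol. As for the size of the gap, the blind forecast of 2.5 kcal/mol for the gap by which the substituted carbon at oxygen path would lie below the other, both barriers taken in electronic energy above the separated molecules at ωB97M-V/def2-TZVP//B3LYP-D3(BJ)/def2-SVP in the gas phase, came out 0.9 kcal/mol too large, which counts as a hit.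

How do the two paths stand side by side? The barrier in electronic energy above the separated molecules at ωB97M-V/def2-TZVP//B3LYP-D3(BJ)/def2-SVP in the gas phase of the substituted carbon at oxygen path lies 1.6 kcal/mol below that of the substituted carbon at carbon path. The substituted carbon at oxygen path is favoured over the substituted carbon at carbon path, of the paths computed. A second pair of barriers comes from the method behind the geometries. The barrier in electronic energy above the separated molecules at B3LYP-D3(BJ)/def2-SVP in the gas phase on the substituted carbon at carbon path, 10.1 kcal/mol, and that on the substituted carbon at oxygen path, 9.7 kcal/mol, are about the same. And the products? The reaction energy in electronic energy between the separate, relaxed molecules of the two sides at ωB97M-V/def2-TZVP//B3LYP-D3(BJ)/def2-SVP in the gas phase on the substituted carbon at oxygen path, -53.6 kcal/mol, is lower than that on the substituted carbon at carbon path, -51.6 kcal/mol.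

How far have the new bonds come at the saddle points? On each path the reacting atoms form a ring of five atoms there. By bond order is meant the Wiberg bond order in the IAO basis, by charge the IAO charge, at B3LYP-D3(BJ)/def2-SVP. The transition state is early in both paths. C6-C7 stands at 31% of its change in bond order at the transition state of the substituted carbon at carbon path, and O8-C2 stands at 31% of its change in bond order. C6-C2 stands at 37% of its change in bond order at the transition state of the substituted carbon at oxygen path, and O8-C7 stands at 23% of its change in bond order.

How is charge spread over the reacting atoms? The carbon with the aryl ring is the place to begin. The charge on C6 at the transition state of the substituted carbon at carbon path, -0.28 e, and that at the transition state of the substituted carbon at oxygen path, -0.27 e, are about the same. The alkyne carbons come next. The calculation has C7 with a charge of -0.07 e at the transition state of the substituted carbon at carbon path beside C2 with a charge of -0.13 e. The rival path has C2 with a charge of -0.26 e at the transition state of the substituted carbon at oxygen path beside C7 with a charge of 0.06 e. That leaves O8. The charge on O8 at the transition state of the substituted carbon at carbon path, -0.68 e, is more positive than that at the transition state of the substituted carbon at oxygen path, -0.72 e.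

Does the charge on O8 go along with the barrier in this pair?

In this pair the lower barrier in electronic energy above the separated molecules at ωB97M-V/def2-TZVP//B3LYP-D3(BJ)/def2-SVP in the gas phase goes with the more negative charge on O8 at the transition state.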